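Start with what is drawn. The diene `[CH2:9]=[CH:1][C:5](=[CH2:7])CC` carries an ethyl group on C5, one of its two inner carbons; C1 is the other inner carbon, and the two ends, C9 and C7, are plain methylene groups. The alkene `[CH2:6]=[CH:3][N+](=O)[O-]` has a nitro group on C3, while C6 is an unsubstituted methylene end. In the product `CC[C:5]1=[CH:1][CH2:9][CH2:6][C@@H:3]([N+](=O)[O-])[CH2:7]1` a six-membered carbocycle has closed. Two new bonds are needed for that: C9-C6 forms and C7-C3 forms. That places the nitro-bearing carbon next to C7, the diene end attached to the ethyl-bearing C5. Within the diene, C9-C1 drops to a single bond, C5-C7 drops to a single bond, and C1-C5 rises to a double bond. In the alkene, C6-C3 drops to a single bond.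

At the saddle point the reacting atoms form a ring of six atoms, and the approach is exo. That saddle point and the minima on both sides were optimised at B3LYP-D3(BJ)/def2-SVP; every other level named below is a single point on those same structures.

How high is the barrier, and how does the number depend on the level that is asked? A word on bookkeeping before any energy: what follows is electronic energy at B3LYP-D3(BJ)/def2-SVP in the gas phase wherever nothing else is named, with each barrier counted from the separated molecules.

The shifts come ahead of the barriers, one level at a time. To begin, in electronic energy in the gas phase, the change from B3LYP-D3(BJ)/def2-SVP to M06-2X/def2-TZVP//B3LYP-D3(BJ)/def2-SVP raises the barrier, counted from the separated molecules, by 6.2 kcal/mol. Next, in electronic energy in the gas phase, the change from B3LYP-D3(BJ)/def2-SVP to PBE0-D3(BJ)/def2-SVP//B3LYP-D3(BJ)/def2-SVP lowers the barrier, counted from the separated molecules, by 1.7 kcal/mol. Then, in electronic energy in the gas phase, the change from B3LYP-D3(BJ)/def2-SVP to ωB97X-D/def2-SVP//B3LYP-D3(BJ)/def2-SVP raises the barrier, counted from the separated molecules, by 4.3 kcal/mol.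

Now the barriers themselves, in the same order of levels: keeping the structures of the saddle point and of the minima on both sides as B3LYP-D3(BJ)/def2-SVP gave them, the barrier in electronic energy above the separated molecules in the gas phase is 8.4 kcal/mol at B3LYP-D3(BJ)/def2-SVP, 14.6 kcal/mol at M06-2X/def2-TZVP, 6.8 kcal/mol at PBE0-D3(BJ)/def2-SVP and 12.8 kcal/mol at ωB97X-D/def2-SVP.

What does ring closure give back in energy? The optimised structures return a reaction energy of -52.0 kcal/mol in electronic energy between the separate, relaxed molecules of the two sides at B3LYP-D3(BJ)/def2-SVP in the gas phase. Next in line stands a reaction energy of -50.2 kcal/mol in electronic energy between the separate, relaxed molecules of the two sides at M06-2X/def2-TZVP//B3LYP-D3(BJ)/def2-SVP in the gas phase. The calculation then yields a reaction energy of -62.2 kcal/mol in electronic energy between the separate, relaxed molecules of the two sides at PBE0-D3(BJ)/def2-SVP//B3LYP-D3(BJ)/def2-SVP in the gas phase. The remaining entry is a reaction energy of -59.5 kcal/mol in electronic energy between the separate, relaxed molecules of the two sides at ωB97X-D/def2-SVP//B3LYP-D3(BJ)/def2-SVP in the gas phase.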